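What the forecaster could see was the pair of drawn structures, the list of bonds that change, and the method to be applied; what it could not see was any energy, length or bond order from the calculation. The reactant is `C=C=[C:3](O)[C:8](=[O:5])O`, an allene whose inner terminus C3 carries a hydroxyl group and a carboxyl group. The product is `[H]/[O+]=[C-]\OC(O)=C=C`. Written with labels on the reacting atoms, the step is `C=C=[C:3](O)[C:8](O)=[O:5]>>[H]/[O+]=[C-:8]\[O:5][C:3](O)=C=C`. Reading the two drawings side by side, C3 leaves the carboxyl carbon C8 and ends on the oxygen O5 that was drawn as the carbonyl oxygen. The bond C3-O5 forms and the bond C8-C3 breaks. In the product C8 keeps only two neighbours, its own hydroxyl oxygen and O5, and it is drawn with a formal negative charge, now singly bonded to O5 and doubly bonded to the formally positive hydroxyl oxygen. The reacting atoms C3, C8 and O5 make up a ring of three atoms at the transition state.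

From these drawings the forecaster reasoned that the step is a shift of a carbon substituent from a carbonyl carbon to its oxygen. It reasoned that a carbon-carbon sigma bond and the carbonyl pi bond would both be given up in exchange for one carbon-oxygen single bond and a carbene centre. The forecaster judged such a trade to be among the costliest a carbonyl compound could make on its own. It thought that the two oxygen substituents on the carbene carbon should temper the cost, and that the allenyl group could spread some charge in the bridged arrangement. The forecaster expected a strongly uphill step, and it inferred that the transition state would lie toward the product side. The breaking bond should therefore already be stretched a good way, in the forecaster's view. The forming bond was expected to be fairly advanced and the shorter of the two, since the forecaster pictured the bridging carbon leaning toward the oxygen that would hold it. With both bonds thought to be past midway, the forecaster guessed a barrier to suit the cost of making the carbene and a late transition state.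

The geometry of the three-atom ring comes before any energy. For the forming bond the optimised saddle point has C3-O5 at 1.59 Å at the transition state, against C3-O5 at 1.42 Å at the product end of the path. The blind forecast of 1.75 Å for C3-O5 at the transition state is 0.16 Å longer than the calculated value. The bond to be broken starts as C8-C3 at 1.49 Å at the reactant end of the path, and in the saddle-point structure the calculation finds C8-C3 at 1.62 Å at the transition state. For this second distance, the forecast of 2.00 Å for C8-C3 is 0.38 Å longer than the calculated value.

The height of the saddle point is the next question, and a convention is needed to state it: the level is M06-2X/def2-TZVP//B3LYP-D3(BJ)/def2-SVP in the gas phase and the energies are given in electronic energy, unless something else is named; a barrier is counted from the minimum at the reactant end of the path. Crossing the three-atom ring costs a 92.0 kcal/mol barrier in electronic energy above the minimum at the reactant end of the path at M06-2X/def2-TZVP//B3LYP-D3(BJ)/def2-SVP in the gas phase. On the energy, the blind forecast of 68.0 kcal/mol for the barrier in electronic energy above the minimum at the reactant end of the path at M06-2X/def2-TZVP//B3LYP-D3(BJ)/def2-SVP in the gas phase lies 24.0 kcal/mol under the calculated value.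

There remains the question of where on the path the saddle point stands, which is a matter of bond orders; the bond orders are of Wiberg's kind, in the IAO basis and the charges are IAO charges, at B3LYP-D3(BJ)/def2-SVP. By this count, C3-O5 has made 63% of its change in bond order at the transition state, while C8-C3 has made 34% of its change in bond order. Over both bonds, the two forming and breaking bonds have made 48% of their change in bond order on average. As to the placement, the blind forecast that the transition state would be late does not hold: the transition state is central.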